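`CC(C)(C)c1ccc[c:7]([O:1][C:3](C)=[S:2])c1>>CC(C)(C)c1ccc[c:7]([S:2][C:3](C)=[O:1])c1`

`C[C:3](=[S:2])[O:1][c:7]1cccc(C(=O)C(F)(F)F)c1>>C[C:3]([S:2][c:7]1cccc(C(=O)C(F)(F)F)c1)=[O:1]`

Read from left to right, both reactions drawn here are of one class: each is a 1,3 shift of an aryl group from oxygen to sulfur in O-aryl thiono compounds.

What stays the same in the tert-butyl member and the trifluoroacetyl member is the reacting core. Each starting molecule is a thionoester of acetic acid with a substituted benzene ring on its oxygen. Ring carbon C7 carries oxygen O1, O1 is bonded to C3, and C3 carries a methyl group and a double bond to sulfur S2. The labels mean the same atoms in both drawings.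

In the same step, the new C7-S2 bond forms and the C7-O1 bond breaks. The O1-C3 bond rises to a double bond, and the C3-S2 bond drops to a single bond.

The one thing changed from one member to the other is a ring substituent. In the tert-butyl member it is a tert-butyl group: a carbon bonded to the ring and bearing three methyl groups. In the trifluoroacetyl member it is a trifluoroacetyl group: a ketone carbonyl bonded to the ring on one side and to a trifluoromethyl group on the other. In both, the group stands meta to C7, with one ring carbon between C7 and the ring carbon that bears it. That ring carbon is neither a reacting atom nor next to one.

The products are the matching aryl thioesters of acetic acid: C3 keeps its methyl group, holds a double bond to O1, and is bonded through S2 to ring carbon C7. The substituent keeps its place on the ring.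

Two barriers that lie 1.0 kcal/mol or less apart count as too close to call; either member's barrier starts from the reactant at its lowest located minimum; electronic energy and the gas phase apply to every barrier here; both levels use one set of geometries, optimised at B3LYP-D3(BJ)/def2-SVP. The tert-butyl member comes to a barrier of 42.2 kcal/mol at B3LYP-D3(BJ)/def2-SVP, the trifluoroacetyl member to one of 40.8 kcal/mol; between the two lies a gap of 1.4 kcal/mol, the trifluoroacetyl member being the lower. The barriers at ωB97M-V/def2-TZVP are 44.2 kcal/mol for the tert-butyl member and 42.8 kcal/mol for the trifluoroacetyl member; the trifluoroacetyl member's is the lower by 1.4 kcal/mol. The change from B3LYP-D3(BJ)/def2-SVP to ωB97M-V/def2-TZVP moves the tert-butyl member's barrier by +2.0 kcal/mol and the trifluoroacetyl member's by +2.0 kcal/mol; the gap, the trifluoroacetyl member's barrier less the tert-butyl member's, stays at -1.4 kcal/mol: unchanged to the tenth. With 160 pairs of 145 reactions of this class counted, by size, the median move is 1.7 kcal/mol for a barrier and 0.2 kcal/mol for a gap, and eight gaps of ten move by 0.4 kcal/mol or less; 41 of the pairs have a gap that is called at B3LYP-D3(BJ)/def2-SVP: at ωB97M-V/def2-TZVP the order is kept in 33 of these, turned round in none and too close to call in 8; the class's count takes in this pair too. Where a further pair of the class comes in, the gap at ωB97M-V/def2-TZVP is usually found within 0.4 kcal/mol of the gap at B3LYP-D3(BJ)/def2-SVP; against a gap's 0.2 kcal/mol, a barrier's own median move is 1.7 kcal/mol: twice as much or more; what is counted is what the change of level does to a pair's gap, not the error of either level. Worked on this pair: a move of 0.0 kcal/mol, within the allowance of 0.4 kcal/mol; the pair's order holds: the trifluoroacetyl member has the lower barrier at B3LYP-D3(BJ)/def2-SVP and at ωB97M-V/def2-TZVP.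

How often such an estimate holds was counted on some computed cases of the class; for further cases it may hold less often.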